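Student: Which bonds change in this step, and what room do I allow on its barrier when the kind of calculation changes?

Tutor: Let us begin with the groups drawn on and next to the reacting atoms, in `C=C(C)[CH-:3][NH+:2]=[CH2:5].O[CH3:6]>>C=C(C)[CH2:3][NH:2][CH2:5][CH2:6]O`. What changes in this step is this: a carbon-carbon bond forms, a carbon-hydrogen bond forms, a carbon-hydrogen bond breaks and a carbon-nitrogen double bond becomes a single bond; the class of this step holds steps that start from two molecules, taken from a public data set and computed anew, that share one pattern of such changes with it. The class takes in which changing bonds share an atom and leaves out all else in a structure; in size the members go up to 9 non-hydrogen atoms.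

The first molecule, `[CH2:5]=[NH+:2][CH-:3]C(=C)C`, is neutral overall and carries two formal charges: the negative one stands on C3 and the positive one on N2. C3 bears one hydrogen and an alkenyl group, whose inner carbon holds a methyl group and a methylene end. N2 bears one hydrogen and is joined by a double bond to C5, which bears two hydrogens. The second molecule, `[CH3:6]O`, is methanol: C6 bears the hydroxyl group, H6 and two further hydrogens.

Two bonds form and one breaks. C6-H6 breaks, and H6 goes to C3, where C3-H6 forms. C6 attaches to C5 through the new bond C6-C5, and C5-N2 drops to a single bond. At the saddle point the reacting atoms C3, N2, C5, C6 and H6 form a ring of five atoms. The product, `C=C(C)[CH2:3][NH:2][CH2:5][CH2:6]O`, is free of formal charges: C3 now bears two hydrogens, N2 is a neutral amine nitrogen, and C5 bears C6 as a new neighbour.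

Counted from the separated molecules: electronic energies, gas phase, geometries from B3LYP-D3(BJ)/def2-SVP throughout. -2.9 kcal/mol: by so much this step's barrier moves from M06-2X/def2-TZVP, 44.3 kcal/mol, to ωB97M-V/def2-TZVP, 41.4 kcal/mol. Eight of ten of the 54 steps of its class computed alike show a move between -2.1 kcal/mol and -0.5 kcal/mol, with a median of -1.4 kcal/mol: this step lies under the lower end of that span. What carries over to a next step computed alike is the barrier at M06-2X/def2-TZVP plus the class's median, with an allowance of 0.9 kcal/mol, as an estimate of the barrier at ωB97M-V/def2-TZVP: it held in eight of ten or more of these steps. 2.9 kcal/mol is this step's miss with nothing added, 1.5 kcal/mol its miss with the median added (44.3 kcal/mol gives 42.9 kcal/mol, against 41.4 kcal/mol at ωB97M-V/def2-TZVP); the second is outside the allowance. This step is one of the 54 steps counted.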